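`C/[N:3]=[CH:6]/[O:8][C:7](=O)C1CCCC1>>C[N:3]([CH:6]=[O:8])[C:7](=O)C1CCCC1`

`C/[N:3]=[CH:6]/[O:8][CH:7]=O>>C[N:3]([CH:6]=[O:8])[CH:7]=O`

Read from left to right, both reactions drawn here are of one class: each is a Mumm rearrangement.

The single change between the two structures lies on C7: the cyclopentyl member carries a cyclopentyl group there, and the hydrogen member carries a hydrogen atom. The cyclopentyl group is a saturated ring of five carbon atoms, joined to the rest of the molecule through one ring carbon. Apart from that group, the two reactants are built alike as open chains. A methyl group stands on N3, and N3 is doubly bonded to C6. C6 bears one hydrogen atom and a single bond to O8, and O8 is singly bonded to the carbonyl carbon C7. In both reactions, the N3-C7 bond forms and the O8-C7 bond breaks, C6-O8 rises to a double bond, and C6-N3 drops to a single bond. The carbonyl oxygen on C7 stays doubly bonded as drawn. The varied group therefore stands on a reacting atom, one that gains a bond to nitrogen and loses a bond to oxygen. The product of the cyclopentyl member is an imide with a formyl group and a cyclopentanecarbonyl group on N3, beside the methyl group. The product of the hydrogen member has two formyl groups on N3, beside the same methyl group.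

For either member a barrier is the height above the reactant at its lowest located minimum; every barrier below is computed at B3LYP-D3(BJ)/def2-SVP in the gas phase; two barriers that lie 1.0 kcal/mol or less apart count as too close to call; the geometries come from B3LYP-D3(BJ)/def2-SVP for both kinds of energy, the harmonic frequencies from the same level; 298.15 K and 1 atm, ideal gas, are the conditions of the free energies.

In electronic energy, the cyclopentyl member has a barrier of 19.2 kcal/mol and the hydrogen member one of 22.8 kcal/mol, a gap of 3.6 kcal/mol with the cyclopentyl member as the lower.

For the cyclopentyl member the barrier in free energy is 19.6 kcal/mol, for the hydrogen member it is 22.7 kcal/mol; the cyclopentyl member's is the lower by 3.1 kcal/mol.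

The barriers move by +0.4 kcal/mol for the cyclopentyl member and by -0.1 kcal/mol for the hydrogen member between electronic energy and free energy; with its sign, as the hydrogen member's barrier less the cyclopentyl member's, the gap reads +3.6 kcal/mol and then +3.1 kcal/mol: a move of 0.5 kcal/mol.

Across 141 counted pairs of 117 reactions in this class, the sizes of the moves have these medians: 0.3 kcal/mol for a barrier, 0.3 kcal/mol for a gap; for eight of ten gaps the move is 0.6 kcal/mol or less; among the 74 pairs with a called gap in electronic energy the order is the same in free energy for 69, the other way round for none and too close to call for 5; this pair is one of those counted.

As for a further pair of this class, carry the gap over from electronic energy to free energy unchanged and allow 0.6 kcal/mol, which covers eight cases of ten; the barriers themselves move no further in this class: 0.3 kcal/mol in the median against 0.3 kcal/mol; these numbers are on the change of the kind of energy alone, not on how true the harmonic treatment is.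

For this pair the gap's move is 0.5 kcal/mol: within the 0.6 kcal/mol that covers eight cases of ten; the pair's order holds: the cyclopentyl member has the lower barrier in electronic energy and in free energy.

How often such an estimate holds was counted on some computed cases of the class; for further cases it may hold less often.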